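`C[C:7]#[N+:3][CH2-:4].COC(=O)C[C:8](C)=[CH2:5]>>COC(=O)C[C@@:8]1(C)[CH2:4][N:3]=[C:7](C)[CH2:5]1`

`C[C:7]#[N+:3][CH2-:4].CCC(=O)[C:8](C)=[CH2:5]>>CCC(=O)[C@@:8]1(C)[CH2:4][N:3]=[C:7](C)[CH2:5]1`

Taken from left to right as drawn, each of the two reactions is a 1,3-dipolar cycloaddition of a nitrile ylide to an alkene.

The (methoxycarbonyl)methyl member and the propanoyl member start from the same nitrile ylide, in which a formally positive N3 stands between C7, which carries a methyl group, and C4, a formally negative methylene carbon, with a triple bond from N3 to C7. The other species on the left-hand side of each is an alkene: a terminal methylene carbon C5 is doubly bonded to C8, and C8 bears a methyl group and one further group. On the right-hand side of each stands one neutral molecule with a five-membered ring, running from C8 through C4, N3, C7 and C5 back to C8. That ring holds two new bonds, C7-C5 and C4-C8. C5-C8 drops to a single bond, the triple bond between N3 and C7 is a double bond on the right-hand side, and the formal charges are gone. The one group that is changed is the further group on C8. In the (methoxycarbonyl)methyl member it is a methylene carbon bearing a methyl ester; in the propanoyl member it is a ketone carbonyl carbon bearing an ethyl group. On both sides of each reaction this group is bonded directly to C8, an atom whose bonds change: an alkene carbon on the left-hand side, a ring carbon on the right-hand side.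

Only the medium changes; the reaction energies stay electronic and at B3LYP-D3(BJ)/def2-SVP; structures are not part of the comparison: reactants and products are the gas-phase ones in both media; either member's reaction energy is a difference between the separate, relaxed molecules of the two sides: right-hand side less left-hand side; lower means further towards the negative; at 1.0 kcal/mol or less apart, two reaction energies are too close to call.

In the gas phase, -73.6 kcal/mol is computed as the reaction energy of the (methoxycarbonyl)methyl member, -68.9 kcal/mol as that of the propanoyl member, so that the (methoxycarbonyl)methyl member lies 4.7 kcal/mol lower.

The (methoxycarbonyl)methyl member has a reaction energy of -73.0 kcal/mol in a conductor-like polarizable continuum model of acetonitrile, the propanoyl member one of -69.0 kcal/mol: the (methoxycarbonyl)methyl member is lower in reaction energy by 4.0 kcal/mol.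

The propanoyl member's reaction energy less the (methoxycarbonyl)methyl member's equals the energy of an exchange on paper, in which the propanoyl member's reaction runs forwards and the (methoxycarbonyl)methyl member's backwards.

Between the gas phase and the conductor-like model of acetonitrile the shifts in reaction energy are +0.6 kcal/mol for the (methoxycarbonyl)methyl member, -0.1 kcal/mol for the propanoyl member; that takes the difference from +4.7 kcal/mol to +4.0 kcal/mol: a change of 0.7 kcal/mol.

The count for this class covers 328 pairs built from 315 reactions: a pair's difference changes by a median of 0.4 kcal/mol, against 0.5 kcal/mol for a reaction energy alone, both as sizes; in eight pairs out of ten the change is 0.7 kcal/mol or less; 225 pairs can be ranked in the gas phase, and in the conductor-like model of acetonitrile the ranking is unchanged in 216, reversed in none and lost, as too close, in 9; this pair is one of the pairs counted for the class.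

If a further pair from the class is to be judged, take the difference as it stands in the gas phase and use that value in the conductor-like model of acetonitrile: eight pairs out of ten stay within 0.7 kcal/mol; of the 225 ranked pairs the ranking survives in 216; one reaction energy alone shifts by 0.5 kcal/mol in the median, more than the 0.4 kcal/mol of a difference but short of double; the counts compare one setting with the other and give no verdict on the continuum model.

Held against that rule, this pair's difference changes by 0.7 kcal/mol, within the rule's 0.7 kcal/mol; the (methoxycarbonyl)methyl member stays the lower member, in the gas phase and in the conductor-like model of acetonitrile.

How often such an estimate holds was counted on some computed cases of the class; for further cases it may hold less often.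

With the geometries unchanged, a better level, ωB97M-V/def2-TZVP, gives gas-phase reaction energies of -79.8 kcal/mol for the (methoxycarbonyl)methyl member and -76.4 kcal/mol for the propanoyl member.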